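Notes on this step, as drawn: `[OH:3][C@@](C)(c1c(cccc1)OC)/C=C/C1=C(CCCC1(C)C)C.[C:2](=O)(C)[n+:7]1cn(C)cc1.C(C)([O-:1])=O>>C(/C1=C(C)CCCC1(C)C)=C\[C@@]([O:3][C:2](=O)C)(c1ccccc1OC)C.C([OH:1])(C)=O.c1n(c[n:7]c1)C`.

The forecaster pictured O3 attacking C2 in one concerted step, with H3 moving to O1 and the neutral methylimidazole leaving. It reasoned that the reactants would lie as a tightly bound ion pair in the gas phase. The forecaster expected that electrostatic attraction to raise the barrier, because the charge would have to stay paired while the acetate worked on the alcohol proton. Against that, the forecaster judged the acetyl methylimidazolium to be a very strong electrophile with a weak C2-N7 bond. It also expected the acetate to be a strong base in the gas phase. The forecaster expected the groups on the carbinol carbon to hinder the approach of O3 to C2 and to add to the barrier. The forecaster concluded that its figure for the barrier should balance these pulls.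

For the geometry, the forecaster expected C2-N7 to be stretched clearly past its normal length, since the leaving group should be excellent. The forecaster reasoned that the proton should be clearly moved toward acetate, since the alcohol would need to gain nucleophilicity before bonding to C2. It therefore expected O3-H3 to be stretched past the midpoint of a shared proton.

Back to the drawing before any numbers. H3 sits on O3 in the substrate, and N7 is the ring nitrogen carrying the acetyl group through C2. O3-C2 and H3-O1 are new in the products, while C2-N7 and O3-H3 are gone.

The step is an acyl transfer from an acyl imidazolium ion to an alcohol, with a carboxylate taking the proton.

Both geometries and energies were obtained with OrbMol v2, which is a neural network potential. The potential mimics ωB97M-V with def2-TZVPD. Electronic energies were corrected by a small network trained on similar steps at the potential's target DFT level.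

Gas-phase electronic energy is meant, counted from the minimum at the start of the path; in that minimum the molecules form a single complex.

The climb comes out as a barrier of 14.1 kcal/mol. The blind guess of 14.0 kcal/mol for the barrier lies 0.1 kcal/mol under the calculated value. The overall balance of the step is a -11.2 kcal/mol reaction energy from one end of the path to the other, the products staying together as one complex. One conformer and arrangement of the partners was followed, and a lower one may exist.

Now the bonds. The Wiberg bond orders stem from GFN2-xTB. The new bonds come in with O3-C2 with a bond order of 0.42 at the saddle and H3-O1 with a bond order of 0.55. The breaking bonds carry C2-N7 with a bond order of 0.79 and O3-H3 with a bond order of 0.28.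

In the geometry, the new bonds show an O3-C2 separation of 1.87 Å in the transition structure and H3-O1 measuring 1.11 Å at the saddle point. Beside those stand O3-C2 measuring 1.36 Å in the path's last minimum and H3-O1 measuring 0.98 Å at the end of the path.

Next, the bond to the ring nitrogen. The computation finds C2-N7 at 1.45 Å in the path's first minimum and C2-N7 measuring 1.54 Å in the transition state. The forecast of 1.72 Å for C2-N7 is 0.18 Å longer than the calculated value.

On the alcohol's side, the optimised structures give an O3-H3 separation of 0.98 Å at the path's reactant end and O3-H3 measuring 1.33 Å at the transition state. The guess of 1.30 Å for O3-H3 is 0.03 Å shorter than the calculated value. Zero-point energy is not part of the electronic energies, and a hydrogen moves in this step. At the end of this path the imidazole has left the carbon; a shallow tetrahedral adduct on the way is not ruled out at the reference level.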